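On the left of `O=S(=O)(c1ccccc1)[N:6]=[N+:1]=[N-:7].N#CC[CH:2]=[CH2:8]>>N#CC[C@H:2]1[N:6](S(=O)(=O)c2ccccc2)[N:1]=[N:7][CH2:8]1`, N6 carries a phenylsulfonyl group, with the sulfur bonded straight to that nitrogen. C2 carries a cyanomethyl arm, a methylene with a cyano group on it, and C8 is a bare methylene end with two hydrogens. As drawn, from left to right, this step is a 1,3-dipolar cycloaddition of an azide to an alkene.

The azide is benzenesulfonyl azide: a phenyl ring on a sulfur with two oxygens, then the chain of three nitrogens N6, N1 and N7. N1 carries a positive formal charge and the end atom N7 a negative one. The alkene is a short nitrile: the cyano group, a methylene, and then the double bond C2-C8 at the end of the chain.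

The product is one molecule, a triazoline. Two bonds form. N6-C2 ties the sulfonyl-bearing nitrogen to the carbon with the cyanomethyl arm, and N7-C8 ties the end nitrogen to the methylene end. C2-C8 drops to a single bond, and N6-N1 drops to a single bond. No nitrogen splits off. C2, N6, N1, N7 and C8 make a ring of five atoms, and N6 has three single bonds, to sulfur, C2 and N1. The ring has one nitrogen-nitrogen double bond, between N1 and N7, and the formal charges of the azide are gone. C2 holds a hydrogen, the cyanomethyl arm, N6 and C8, four different groups, and the product is drawn as a single enantiomer.

The comparison is of electronic energies in the gas phase; both levels are run on one set of geometries, from B3LYP-D3(BJ)/def2-SVP; by reaction energy is meant the difference between the separate, relaxed molecules of the two sides. For this step the calculation gives a reaction energy of -20.5 kcal/mol at B3LYP/def2-SVP and of -29.4 kcal/mol at B3LYP-D3(BJ)/def2-SVP; the shift is -8.9 kcal/mol. Within the class, over 636 counted steps, shifts run from -9.2 kcal/mol to -6.0 kcal/mol in eight cases of ten, with a median of -7.5 kcal/mol; this step, one of those counted, lies inside that span. As to a further step of the class, its reaction energy at B3LYP/def2-SVP less 7.5 kcal/mol stands for the one at B3LYP-D3(BJ)/def2-SVP, with a margin of 1.7 kcal/mol, that span's farthest reach from its median; that margin is on the change of level alone. Applied to this step, the rule turns -20.5 kcal/mol into -28.0 kcal/mol (less 7.5 kcal/mol); the value computed at B3LYP-D3(BJ)/def2-SVP is -29.4 kcal/mol; the difference, 1.4 kcal/mol, is inside the margin.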